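`NC(=O)[C@@H:9]1[O:8][CH2:5]1`

What has to happen to the atoms before any energy is worth quoting? C9-H5 forms, C5-H5 breaks and C9-C5 breaks. That is read straight from the labelled reaction, `NC(=O)[C@@H:9]1[O:8][CH2:5]1>>NC(=O)[CH2:9][O+:8]=[CH-:5]`. The reactant `NC(=O)[C@@H:9]1[O:8][CH2:5]1` is a three-membered ring of C9, O8 and C5, with a primary amide group on C9. In the product `NC(=O)[CH2:9][O+:8]=[CH-:5]` that ring is open: the former H5 now stands on C9, O8 is drawn with a positive formal charge and C5 with a negative one. O8 stays bonded to both carbon atoms throughout.

What does the arrangement at the saddle point look like? There, three of the four named atoms form a ring, and one of the changing bonds lies outside it.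

Where do the geometries come from? The saddle point and the minima on both sides were optimised at B3LYP-D3(BJ)/def2-SVP in the gas phase. Every other level named below is a single point on those structures. A sceptic wants the convention fixed before reading an energy: what follows is electronic energy at B3LYP-D3(BJ)/def2-SVP in the gas phase wherever nothing else is named, with each barrier counted from the minimum at the reactant end of the path.

Two things are then open. What does each of the other levels do to the height of this one barrier? And what part of the number at the geometry's own level belongs to the dispersion term?

The dispersion term is asked about at once, with the basis set kept as it is: at B3LYP-D3(BJ)/def2-SVP, in electronic energy, the D3(BJ) dispersion term moves the barrier, counted from the minimum at the reactant end of the path, by 0.2 kcal/mol, which counts as about the same.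

Next in line is the single point with another functional and the triple-zeta basis set. What does it do to the barrier? Here the answer is that, set against B3LYP-D3(BJ)/def2-SVP, M06-2X/def2-TZVP//B3LYP-D3(BJ)/def2-SVP moves the barrier, counted from the minimum at the reactant end of the path, by 0.1 kcal/mol, which counts as about the same, both in electronic energy in the gas phase.

One level remains to be questioned in the same way, and for it the result is that, set against B3LYP-D3(BJ)/def2-SVP, ωB97M-V/def2-TZVP//B3LYP-D3(BJ)/def2-SVP lowers the barrier, counted from the minimum at the reactant end of the path, by 1.9 kcal/mol, both in electronic energy in the gas phase.

Shifts alone leave the heights themselves unstated. How high is the barrier for moving H5 and opening the ring, level by level? Listed in the same order, with the saddle point and the minima on both sides kept as optimised at B3LYP-D3(BJ)/def2-SVP, the barrier in electronic energy above the minimum at the reactant end of the path in the gas phase comes to 81.1 kcal/mol at B3LYP-D3(BJ)/def2-SVP, 81.3 kcal/mol at B3LYP/def2-SVP, 81.2 kcal/mol at M06-2X/def2-TZVP and 79.2 kcal/mol at ωB97M-V/def2-TZVP.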